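Seeing `C[Si](C)(C)Cc1cc[n:8][c:7]([N:5]=[N+:3]=[N-:2])c1>>C[Si](C)(C)Cc1cc[n:8]2[c:7](c1)[n:5][n:3][n:2]2`, the forecaster thought of a closure in which the azide end N2 would bond to the ring nitrogen N8. As drawn, from left to right, this step is an azide-tetrazole ring closure.

The drawing can be read without any computation. On the left the pyridine ring carries the azide chain on C7, next to the ring nitrogen N8, and the chain runs from N5 through N3 to N2. N3 bears a formal positive charge and N2 a formal negative one. On the right these formal charges are gone. N2 is now bonded to N8, so the chain has closed back onto the ring. The product as drawn has a five-membered ring fused to a six-membered one. The one bond marked as new is N8-N2. The trimethylsilylmethyl group stands para to N8 and is not among the bonds that change.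

The forecaster reasoned that the reacting form would have the azide chain syn to N8. It assumed that the lowest minimum of the reactant would be the anti form. The forecaster argued that the barrier would therefore include a conformational cost. It reasoned that N8 would push electron density toward the azide and that N2 would accept it, but it mistakenly took this to go through the pi system, whereas N8 donates through its lone pair in the ring plane. The forecaster argued that the silylmethyl group should raise the electron density at N8, and that this should ease the closure relative to an unsubstituted parent. With that cost and that help in mind, the forecaster guessed a figure for the barrier. For the new bond, it pictured a distance between the open syn azide and the finished ring. The forecaster expected the azide to be bent at the transition state and the new ring to be unfinished. It judged that this transition state would be central.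

The calculation supplies its answers in turn, energies to begin with. Energies are given in enthalpy at ωB97M-V/def2-TZVP//B3LYP-D3(BJ)/def2-SVP in the gas phase, unless something else is named, and a barrier is counted from the reactant at its lowest located minimum. Between the two sides of the step stands a reaction energy of -4.0 kcal/mol in enthalpy between the separate, relaxed molecules of the two sides at ωB97M-V/def2-TZVP//B3LYP-D3(BJ)/def2-SVP in the gas phase.

A first look at the barrier comes through two shifts. Going from the gas phase to the SMD (solvation model based on density) continuum model of acetonitrile at B3LYP-D3(BJ)/def2-SVP, in electronic energy, lowers the barrier, counted from the reactant at its lowest located minimum, by 2.3 kcal/mol. The second medium brings its own shift: going from the gas phase to the SMD (solvation model based on density) continuum model of toluene at B3LYP-D3(BJ)/def2-SVP, in electronic energy, lowers the barrier, counted from the reactant at its lowest located minimum, by 1.5 kcal/mol.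

The height of the barrier itself is the next question. On the geometries optimised at B3LYP-D3(BJ)/def2-SVP, the saddle point's and those of the minima on both sides, the barrier in enthalpy above the reactant at its lowest located minimum in the gas phase comes to 19.2 kcal/mol at B3LYP-D3(BJ)/def2-SVP, 16.4 kcal/mol at B3LYP-D3(BJ)/6-31G(d), 19.1 kcal/mol at B3LYP-D3(BJ)/def2-TZVP, 22.2 kcal/mol at M06-2X/def2-TZVP and 18.7 kcal/mol at ωB97M-V/def2-TZVP. The blind forecast of 23.0 kcal/mol for the barrier in enthalpy above the reactant at its lowest located minimum at ωB97M-V/def2-TZVP//B3LYP-D3(BJ)/def2-SVP in the gas phase was 4.3 kcal/mol too high.

The geometry of the new bond can be followed from its finished form backward. The optimised product carries N8-N2 at 1.36 Å at the product end of the path. The saddle point carries N8-N2 at 1.99 Å at the transition state. The forecast of 1.95 Å for N8-N2 was 0.04 Å too short, which counts as a hit.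

Lengths alone describe one bond, and the electronic structure covers the others. Bond orders are Wiberg bond orders in the IAO basis and charges are IAO charges, at B3LYP-D3(BJ)/def2-SVP. The saddle point has N8-N2 with a bond order of 0.44 at the transition state, C7-N5 with a bond order of 1.17 and N3-N2 with a bond order of 2.09. The ring nitrogen carries -0.33 e on N8 at the reactant end of the path and -0.19 e on N8 at the transition state. The end of the chain carries -0.14 e on N2 at the reactant end of the path and -0.08 e on N2 at the transition state. N2 becomes less negative, so by these charges the guess that it would accept electron density does not hold.

There remains the question of the path and of where on it the saddle point lies. Along the path the bonds change in one stage. N8-N2 has made 37% of its change in bond order at the transition state. The blind forecast that the transition state would be central does not hold: the transition state is early.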